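What groups sit on the reacting atoms of `c1ccc([C:1]#[N+:4][CH2-:3])cc1.Brc1ccc([C:2]#[CH:5])cc1>>Brc1ccc([C:2]2=[CH:5][C:1](c3ccccc3)=[N:4][CH2:3]2)cc1`? The step drawn here, read from left to right, is a 1,3-dipolar cycloaddition of a nitrile ylide to an alkyne.

What does the ylide carry? In `c1ccc([C:1]#[N+:4][CH2-:3])cc1` a phenyl ring is bonded to C1, the carbon at one end of the chain C1, N4, C3. C1 is joined to N4 by a triple bond as drawn, and N4 bears a formal positive charge. C3 is a methylene end with a formal negative charge, and two hydrogens are all that it carries.

What does the alkyne carry? In `Brc1ccc([C:2]#[CH:5])cc1` a para-bromophenyl ring is bonded to C2, the inner carbon of the alkyne. C5, at the outer end, bears one hydrogen.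

Which atoms become joined? Two bonds form, C1-C5 and C3-C2. The phenyl-bearing carbon of the ylide meets the hydrogen-bearing carbon of the alkyne, and the methylene end meets the aryl-bearing carbon of the alkyne. No bond breaks.

What becomes of the triple bonds? The alkyne's triple bond C5-C2 is drawn as a double bond in the product. The carbon-nitrogen triple bond of the ylide is drawn as a double bond as well, and the two formal charges are gone.

What is new in the product? `Brc1ccc([C:2]2=[CH:5][C:1](c3ccccc3)=[N:4][CH2:3]2)cc1` holds a five-membered ring, closed by the two new bonds. C3 is now a ring methylene between N4 and C2, C2 bears the para-bromophenyl ring, C5 its hydrogen and C1 the phenyl ring.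

Geometries from B3LYP-D3(BJ)/def2-SVP; on them electronic energies in the gas phase, barriers from the separated molecules. From B3LYP-D3(BJ)/def2-SVP to ωB97M-V/def2-TZVP this step's barrier goes from 4.1 kcal/mol to 7.9 kcal/mol: by +3.8 kcal/mol. Over 50 steps of the class, computed alike, that change has a median of +2.9 kcal/mol; its middle eight tenths run from +2.4 kcal/mol to +4.6 kcal/mol: this step lies inside that span. For a next step of this class computed alike: add the class's median to the barrier at B3LYP-D3(BJ)/def2-SVP and allow for 1.7 kcal/mol: in eight of ten or more of these steps the sum lay that near the barrier at ωB97M-V/def2-TZVP. For this step too the sum came within the allowance: 7.0 kcal/mol, 0.9 kcal/mol from its barrier at ωB97M-V/def2-TZVP; without the median added the miss is 3.8 kcal/mol; this step is itself among the 50 steps counted.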